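Look at the drawing with me: `C#Cc1[cH:7][n:5][nH]c1` is a five-membered ring of three carbons and two neighbouring nitrogens. One nitrogen already carries a hydrogen; the other, N5, carries none. Next to N5 sits the ring carbon C7, which holds the hydrogen H7. The ethynyl group stands on the ring carbon beside C7. With labels, the step is `C#Cc1c[nH][n:5][cH:7]1>>C#Cc1[cH+][nH][nH:5][c-:7]1`.

What has to happen? H7 leaves C7 and lands on N5. C7-H7 breaks, and N5-H7 forms. C7 and N5 are bonded to each other, so the reacting atoms form a ring of three atoms at the transition state. In the product `C#Cc1[c-:7][nH:5][nH][cH+]1` both nitrogens carry a hydrogen, C7 is drawn with a negative charge, and the other ring carbon next to nitrogen is drawn with a positive charge.

What would you guess from the structures alone? A forecaster who saw no numbers tried. The forecaster reasoned that a hydrogen bridging two bonded atoms would have poor overlap, and that the delocalisation of the ring would be disturbed at the saddle point. It thought the ethynyl group could give only mild help. The forecaster judged that the product would lie well above the reactant, so the barrier should be costly and should lie above the product. On the same grounds the forecaster expected a late transition state. The forecaster argued that C7-H7 would have to lengthen before N5 could take up the hydrogen, so the breaking should come slightly ahead of the forming. It expected no intermediate and a path in a single stage.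

Now walk the path from the reactant end. Two conventions come before any number. On energies, barriers are counted from the minimum at the reactant end of the path; unless something else is named they are given in electronic energy, in the gas phase, at B3LYP-D3(BJ)/def2-SVP. On bonding, bond orders are Wiberg bond orders in the IAO basis.

Where does H7 stand at the start of the stretch? The calculation gives this answer for the two bonds to H7: at 2% of the stretch of the path in which the bonds change the electronic energy at B3LYP-D3(BJ)/def2-SVP in the gas phase is 48.4 kcal/mol above the minimum at the reactant end of the path, with N5-H7 at 1.63 Å (bond order 0.05), C7-H7 at 1.14 Å (0.88).

Keep your eye on H7 as it moves between its two partners, and compare the two distances and the two bond orders at the next stop. In the middle of the stretch, the calculation finds that at 50% of that stretch the energy is 83.2 kcal/mol, with N5-H7 at 1.22 Å (bond order 0.44), C7-H7 at 1.34 Å (0.44).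

Where is the top of the hill? According to the calculation, the transition state lies at 55% of the stretch of the path in which the bonds change. On its position: the blind forecast that the transition state would be late does not hold: judged by how far the bond changes have come, the transition state is central.

Which of the two bonds goes ahead? On the sequence: the forecast that C7-H7 would change before N5-H7 along the path stays open: the calculation does not settle it.

Is there any stop along the way? On the shape of the path: the forecast that the path would run in one stage holds: the path runs in one stage.

How high is the climb? The calculation gives a barrier of 83.5 kcal/mol in electronic energy above the minimum at the reactant end of the path at B3LYP-D3(BJ)/def2-SVP in the gas phase. On the same geometries, the second method gives a barrier of 81.0 kcal/mol in electronic energy above the minimum at the reactant end of the path at ωB97M-V/def2-TZVP//B3LYP-D3(BJ)/def2-SVP in the gas phase. On the height: the blind forecast of 72.0 kcal/mol for the barrier in electronic energy above the minimum at the reactant end of the path at B3LYP-D3(BJ)/def2-SVP in the gas phase came out 11.5 kcal/mol too low.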